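`[H]/N=C/C(C)(C)/[C:5](C)=[O+:3]\[O-:4]`

I start with the bonds. One bond has to be made: C5-O4 forms. One bond that is already there is touched as well: C5-O3 is drawn double in the reactant and drops to a single bond in the product. Nothing is drawn as broken.

Now the structures. The reactant is `[H]/N=C/C(C)(C)/[C:5](C)=[O+:3]\[O-:4]`. C5 carries a methyl group and a quaternary carbon with two methyl groups. That quaternary carbon also holds the imine end of the chain. C5 is double-bonded to O3, which bears the positive formal charge. O3 is bonded to O4, which bears the negative formal charge. The product is `[H]/N=C/C(C)(C)[C:5]1(C)[O:4][O:3]1`. There C5, O3 and O4 make a ring of three atoms, and the formal charges are gone. The imine is drawn the same on both sides, so I leave it alone.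

I commit to this reading: O4 is the terminal oxygen, it is two bonds away from C5, and the ring closes when it reaches that carbon.

What is open? How high is the climb? Where on the path does the transition state lie? How long is the C5-O4 contact at points along the way, and what is the energy there? Does the path run in a single stage or in several?

I need conventions before any number. For energies, barriers are counted from the minimum at the reactant end of the path; unless something else is named they are given in electronic energy, in the gas phase, at B3LYP-D3(BJ)/def2-SVP. For bonding, bond orders are Wiberg bond orders in the IAO basis.

The height comes next. The calculation finds a barrier of 21.2 kcal/mol in electronic energy above the minimum at the reactant end of the path at B3LYP-D3(BJ)/def2-SVP in the gas phase. On the same geometries, a second level gives a barrier of 18.1 kcal/mol in electronic energy above the minimum at the reactant end of the path at ωB97M-V/def2-TZVP//B3LYP-D3(BJ)/def2-SVP in the gas phase.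

Now the place of the saddle point. I measure along the stretch in which the bonds change, and the transition state comes at 4% of the stretch of the path in which the bonds change. In terms of bond progress, judged by how far the bond changes have come, the transition state is early.

What about the shape of the whole route? In the calculation the path has a single stage.

Now I walk along it, from the reactant end to the product end. The thing to watch is the distance between the terminal oxygen and the carbon, and the bond order that goes with it. I take a point beyond the saddle point: at 28% of the stretch of the path in which the bonds change the electronic energy at B3LYP-D3(BJ)/def2-SVP in the gas phase is 18.4 kcal/mol above the minimum at the reactant end of the path, with C5-O4 at 1.93 Å (bond order 0.51).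

Where does the new bond pass the middle of its own change? The computed path says that C5-O4 reaches half of its change at 42% of the stretch of the path in which the bonds change.

I move on toward the product end. I keep my eye on the same two atoms, and I ask where the energy now stands against the starting minimum. The ring is the thing to look at here, and at 72% of the stretch of the path in which the bonds change the electronic energy at B3LYP-D3(BJ)/def2-SVP in the gas phase is 0.4 kcal/mol below the minimum at the reactant end of the path, with C5-O4 at 1.63 Å (bond order 0.79).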